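What happens to the atoms in this step, and what margin should I keep on a further step of its kind?

On the drawing, `[CH2:9]=[CH:3][CH:1]=[CH2:5].[CH2:2]=[S:7]>>[CH2:9]1[CH:3]=[CH:1][CH2:5][S:7][CH2:2]1`, the reacting atoms and their neighbours carry hydrogens alone, beyond the carbon chain and the sulfur. As drawn, from left to right, this step is a hetero-Diels-Alder reaction of a diene with a thiocarbonyl compound.

The diene `[CH2:9]=[CH:3][CH:1]=[CH2:5]` is butadiene, a chain of four carbons in the order C9, C3, C1, C5, with double bonds C9-C3 and C1-C5. Its two ends, C9 and C5, are methylene ends, and C3 and C1 each bear one hydrogen. The partner `[CH2:2]=[S:7]` is thioformaldehyde, whose methylene carbon C2 is double-bonded to S7. The product `[CH:3]1=[CH:1][CH2:5][S:7][CH2:2][CH2:9]1` is a ring of six atoms, five carbons and one sulfur, with one carbon-carbon double bond. On the product side, C9-C2 and C5-S7 are new bonds. C9-C3 drops to a single bond, as do C1-C5 and C2-S7, and C3-C1 rises to a double bond.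

The energies are electronic, in the gas phase; both levels are run on one set of geometries, from B3LYP-D3(BJ)/def2-SVP; each reaction energy is taken between the separate, relaxed molecules of the two sides. The reaction energy of this step is -47.0 kcal/mol at M06-2X/def2-TZVP, -47.8 kcal/mol at ωB97M-V/def2-TZVP; the shift is -0.8 kcal/mol. Within the class, over 160 counted steps, shifts run from -4.3 kcal/mol to -1.4 kcal/mol in eight cases of ten, with a median of -2.8 kcal/mol; this step, one of those counted, lies over that span. For a further step in this class, its reaction energy at M06-2X/def2-TZVP less 2.8 kcal/mol stands for the one at ωB97M-V/def2-TZVP, with a margin of 1.5 kcal/mol, as far as that span reaches from the median; the margin is on the shift between the two levels alone, not on how accurate either level is; the margin, 1.5 kcal/mol, is more than half of the median's 2.8 kcal/mol: the rule tells which way the reaction energy shifts rather than by how much. This step by the rule: -47.0 kcal/mol less 2.8 kcal/mol comes to -49.8 kcal/mol, where ωB97M-V/def2-TZVP gives -47.8 kcal/mol, a gap of 2.0 kcal/mol, outside the margin; the rule aside, only 0.8 kcal/mol separates the value at M06-2X/def2-TZVP from the value at ωB97M-V/def2-TZVP: the estimate lies further off than that.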